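At the reacting atoms of `C/[C:9]([CH:1]=[C:7]=O)=[CH:8]\O>>C[C:9]12[C:7](=O)[CH:1]1[CH:8]2O` sit a methyl group on C9, a hydroxy group on C8 and a ketene oxygen on C7. A class here gathers steps in which the same bonds change; in this step two carbon-carbon bonds form and two carbon-carbon double bonds become single bonds; its fellow members are steps that start from one molecule, from a public data set, recomputed here. The sorting looks at the changing bonds and at which of them share an atom, at nothing beyond in the molecule; the members hold up to 9 non-hydrogen atoms. The reactant is a vinylketene, an open chain with no ring: C8 is joined to C9 by a double bond, C9 to C1 by a single bond, C1 to C7 by a double bond, and C7 holds its oxygen by a second double bond. C1 and C8 each carry one hydrogen, and C9 carries none. Each end of the four-carbon chain reaches an inner atom. C9-C7 forms, linking the vinyl carbon with the methyl group to the carbonyl carbon of the ketene. C8-C1 forms, linking the vinyl carbon with the hydroxy group to the ketene carbon with the hydrogen. C9-C8 drops to a single bond. C1-C7 drops to a single bond. The product is a bicyclobutanone, two three-membered rings that share C9-C1: one closes through C7, now a ketone carbon, the other through C8, now a ring carbon bearing the hydroxy group and its hydrogen. C9 now bears the methyl group and three ring bonds, C1 its hydrogen and three ring bonds. Electronic energies in the gas phase, barriers from the minimum at the reactant end of the path; both levels on geometries from B3LYP-D3(BJ)/def2-SVP. 51.3 kcal/mol at B3LYP/def2-SVP, 51.2 kcal/mol at B3LYP-D3(BJ)/def2-SVP: this step's barrier moves by -0.1 kcal/mol between the two. Its class, 53 steps computed alike, has a median of -0.3 kcal/mol for that change, with eight of ten from -1.6 kcal/mol to +0.1 kcal/mol: this step lies inside that span. A small median move, -0.3 kcal/mol: the allowance is what to mind; for a next step of this class computed alike, add the class's median to its barrier at B3LYP/def2-SVP and allow 1.3 kcal/mol either way for the barrier at B3LYP-D3(BJ)/def2-SVP: the sum lay that near in eight of ten or more of the steps counted. With nothing added this step's barriers at B3LYP/def2-SVP and at B3LYP-D3(BJ)/def2-SVP lie 0.1 kcal/mol apart; adding the median gives 51.0 kcal/mol and leaves 0.2 kcal/mol: within the allowance; for this one step adding the median widens the miss. This step belongs to the 53 steps counted.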